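`O=C[C:6]1=[C:5](Cl)[CH2:8][S:1](=O)(=O)[CH2:4]1>>O=C[C:6]([C:5](Cl)=[CH2:8])=[CH2:4].O=[S:1]=O`

`C[Si](C)(C)[C:6]1=[C:5](Cl)[CH2:8][S:1](=O)(=O)[CH2:4]1>>C[Si](C)(C)[C:6]([C:5](Cl)=[CH2:8])=[CH2:4].O=[S:1]=O`

One class holds both reactions shown: taken from left to right as drawn, either one is a cheletropic loss of sulfur dioxide from a 3-sulfolene to a diene.

Both reactions share one core: a five-membered ring of S1, C4, C6, C5 and C8, with two oxygens on S1, a chlorine on C5 and a ring double bond between C5 and C6. On the left-hand side of each reaction this ring is the one molecule present. On the right-hand side stand two molecules: an open-chain diene and sulfur dioxide, which holds S1 and its two oxygens. Two bonds break, C8-S1 and C4-S1, and with them the ring is gone. No bond forms between atoms that were unbonded on the left. C8-C5 rises to a double bond. C6-C4 rises to a double bond. C5-C6 drops to a single bond. The diene has a methylene end at C8 and another at C4, with C5 and C6 joined in the middle. Between the two reactions one group differs, the one on C6. The formyl member carries a formyl group there, the trimethylsilyl member a trimethylsilyl group. On both sides that group stands directly on C6, an atom whose bonds change, and C4 lies between C6 and S1 in the ring.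

Reaction energies are ranked with their signs, the more negative being the lower, and not ranked at 1.0 kcal/mol or less apart; either member's reaction energy is a difference between the separate, relaxed molecules of the two sides: right-hand side less left-hand side; the structures of reactants and products were optimised once, at B3LYP-D3(BJ)/def2-SVP, and both levels use them; the reaction energies compared are electronic ones, for the gas phase.

For the reaction energy at B3LYP/def2-SVP the calculation returns 0.2 kcal/mol for the formyl member and 4.3 kcal/mol for the trimethylsilyl member; the difference comes to 4.1 kcal/mol, and the lower value belongs to the formyl member.

At B3LYP-D3(BJ)/def2-SVP the formyl member shows a reaction energy of 6.8 kcal/mol, the trimethylsilyl member one of 11.0 kcal/mol, so that the formyl member lies 4.2 kcal/mol lower.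

The difference, the trimethylsilyl member's reaction energy less the formyl member's, is what a formal exchange would cost or give: the trimethylsilyl member's reaction forwards together with the formyl member's backwards.

Between B3LYP/def2-SVP and B3LYP-D3(BJ)/def2-SVP the shifts in reaction energy are +6.6 kcal/mol for the formyl member, +6.7 kcal/mol for the trimethylsilyl member; the difference was +4.1 kcal/mol and becomes +4.2 kcal/mol: a change of 0.1 kcal/mol.

From 293 reactions of this class 397 pairs were formed and counted: the median sizes are 7.8 kcal/mol for the shift of a reaction energy and 0.3 kcal/mol for the change of a difference; in eight pairs out of ten the change stays at 0.9 kcal/mol or less; a lower member is named at B3LYP/def2-SVP in 300 pairs; at B3LYP-D3(BJ)/def2-SVP that member stays lower in 284, gives way in none, and the call is too close in 16; this pair is part of that count.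

Looking ahead to the next pair of this class, estimate the difference at B3LYP-D3(BJ)/def2-SVP by the one at B3LYP/def2-SVP; eight times out of ten the two lie within 0.9 kcal/mol; the ranking is kept in 284 of 300 ranked pairs; one reaction energy alone shifts by 7.8 kcal/mol in the median, at least double the 0.3 kcal/mol of a difference; agreement between the two settings is counted; the accuracy of either level is a separate matter.

For this pair the rule is off by 0.1 kcal/mol, a miss within the 0.9 kcal/mol that covers eight pairs in ten; the ranking is the same both times: the formyl member lies lower at B3LYP/def2-SVP and at B3LYP-D3(BJ)/def2-SVP.

How often such an estimate holds was counted on some computed cases of the class; for further cases it may hold less often.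

The def2-SVP basis is too small for the bonds of oxidised sulfur. With the geometries unchanged, a better level, ωB97M-V/def2-TZVP, gives reaction energies of +16.5 kcal/mol for the formyl member and +19.8 kcal/mol for the trimethylsilyl member.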